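`[CH:4]#[N+:1][O-:5].c1coc([C:6]#[N:3])n1>>c1coc(-[c:6]2[o:5][n:1][cH:4][n:3]2)n1`

`C[C:4]#[N+:1][O-:5].c1coc([C:6]#[N:3])n1>>C[c:4]1[n:1][o:5][c:6](-c2ncco2)[n:3]1`

Each of the two reactions drawn here, read from left to right, is a 1,3-dipolar cycloaddition of a nitrile oxide to a cyano group.

Single change between the two: the group on C4 of the nitrile oxide, a hydrogen in the hydrogen member and a methyl group in the methyl member. Each nitrile oxide is a three-atom chain of C4, N1 and O5: C4 is triple-bonded to N1, which carries the formal positive charge, and N1 is singly bonded to O5, which carries the formal negative charge. The partner is the same molecule in both members: an oxazole ring with a cyano group on the ring carbon between its oxygen and its nitrogen. C6 is the cyano carbon and N3 the cyano nitrogen, drawn with a triple bond between them. Two bonds form in both members, C4-N3 and O5-C6, and no bond breaks as drawn. C4-N1 and N3-C6, both triple in the reactants, stand as ring bonds in the product. The changed group sits directly on a reacting atom: C4 takes one of the new bonds. The oxazole ring's own atoms carry no labels; it stays attached to C6 on both sides of the arrow. Each product is a neutral oxadiazole, a five-membered ring of O5, N1, C4, N3 and C6, with the oxazole ring on C6 and the hydrogen or the methyl group on C4.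

Both kinds of energy rest on the geometries computed at B3LYP-D3(BJ)/def2-SVP, and the harmonic frequencies are computed there too; the zero of both barriers is the separated molecules; two barriers that lie 1.0 kcal/mol or less apart count as too close to call; the level and the medium stay the same throughout: B3LYP-D3(BJ)/def2-SVP, in the gas phase; for the free energies every molecule counts as an ideal gas at 1 atm and 298.15 K; two freely moving molecules have become one body at the saddle point, which trades translation and rotation for vibration, and the free energy counts this trade where the electronic energy does not.

In electronic energy one finds a barrier of 12.6 kcal/mol for the hydrogen member and of 10.1 kcal/mol for the methyl member: the two lie 2.5 kcal/mol apart, and the methyl member has the lower barrier.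

The barriers in free energy are 23.8 kcal/mol for the hydrogen member and 21.1 kcal/mol for the methyl member; the gap is 2.7 kcal/mol, and the lower barrier is the methyl member's.

With the change of the kind of energy the hydrogen member's barrier moves by +11.2 kcal/mol and the methyl member's by +11.0 kcal/mol; the gap, the methyl member's barrier less the hydrogen member's, goes from -2.5 kcal/mol to -2.7 kcal/mol: a move of 0.2 kcal/mol.

With 60 pairs of 45 reactions of this class counted, the same change of the kind of energy moves a barrier by 12.4 kcal/mol in the median and a pair's gap by 0.7 kcal/mol, sizes without sign; eight of ten gaps move by 1.2 kcal/mol or less; of the 44 pairs whose gap is called in electronic energy, the order in free energy is the same in 36, the reverse in none and too close to call in 8; this pair is one of those counted.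

Where a further pair of the class comes in, take the gap in electronic energy as the estimate of the gap in free energy, usually to within 1.2 kcal/mol; a single barrier is another matter: its median move, 12.4 kcal/mol, is at least twice the gap's, 0.7 kcal/mol; the 1.2 kcal/mol comes from the spread of the gaps' moves and says nothing of the error of the harmonic treatment.

With 0.2 kcal/mol, the move of this pair's gap lies within the allowance of 1.2 kcal/mol; the pair's order holds: the methyl member has the lower barrier in electronic energy and in free energy.

How often such an estimate holds was counted on some computed cases of the class; for further cases it may hold less often.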